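`C[C:7]#[CH:3].C[S:4][OH:5]>>C[C:7](=[CH2:3])[S@:4](C)=[O:5]`

`C[C:7]#[CH:3].COc1ccc([S:4][OH:5])cc1>>COc1ccc([S@@:4]([C:7](C)=[CH2:3])=[O:5])cc1`

As drawn, from left to right, either reaction is a syn addition of a sulfenic acid to an alkyne over five centres, giving the vinyl sulfoxide.

One thing separates the two drawings: the group on S4 is a methyl in the methyl member and a 4-methoxyphenyl in the 4-methoxyphenyl member. Everything else carries over. Both members start from propyne, a terminal alkyne: C3 is the end carbon and carries one hydrogen, while C7 is the inner carbon and carries a methyl group. The other molecule is a sulfenic acid, with S4 bonded to the varied group and to O5, and O5 bonded to H5.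

In both members, two bonds form and one breaks. C3-H5 forms and O5-H5 breaks, which passes H5 from O5 to C3. C7-S4 forms in the same step, and C3-C7 drops to a double bond. S4 and O5 stay bonded throughout, and S4-O5 rises to a double bond as drawn.

The varied group stands directly on S4, an atom that gains a bond. In the 4-methoxyphenyl member, a ring carbon is bonded to S4, and the methoxy group sits para to it on the ring, away from the reacting atoms.

Each product is a vinyl sulfoxide: S4 carries O5, its group and C7, and C7 carries its methyl and the double bond to C3, now a methylene end that holds the former H5.

Both kinds of energy rest on the geometries computed at B3LYP-D3(BJ)/def2-SVP, and the harmonic frequencies are computed there too; two barriers that lie 1.0 kcal/mol or less apart count as too close to call; every barrier below is computed at B3LYP-D3(BJ)/def2-SVP in the gas phase; either member's barrier starts from the separated molecules; a zero-point-corrected energy holds the electronic energy and the zero-point energy of the harmonic vibrations.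

In electronic energy the calculation gives 8.0 kcal/mol for the methyl member and 6.6 kcal/mol for the 4-methoxyphenyl member; the gap is 1.4 kcal/mol, and the lower barrier is the 4-methoxyphenyl member's.

In the zero-point-corrected energy one finds a barrier of 6.6 kcal/mol for the methyl member and of 5.0 kcal/mol for the 4-methoxyphenyl member; the gap is 1.6 kcal/mol, and the lower barrier is the 4-methoxyphenyl member's.

From electronic energy to the zero-point-corrected energy the methyl member's barrier moves by -1.4 kcal/mol and the 4-methoxyphenyl member's by -1.6 kcal/mol; with its sign, as the 4-methoxyphenyl member's barrier less the methyl member's, the gap reads -1.4 kcal/mol and then -1.6 kcal/mol: a move of 0.2 kcal/mol.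

With 208 pairs of 166 reactions of this class counted, barriers move by 1.3 kcal/mol in the median, gaps by 0.2 kcal/mol, each taken without its sign; in eight of ten pairs the gap moves by 0.4 kcal/mol at most; of the 96 pairs whose gap is called in electronic energy, the order is kept in the zero-point-corrected energy by 91, turned round by none and too close to call for 5; the count holds this pair too.

For a further pair of this class, the estimate of the gap in the zero-point-corrected energy is the gap in electronic energy, to within 0.4 kcal/mol in eight cases of ten; a single barrier is another matter: its median move, 1.3 kcal/mol, is at least twice the gap's, 0.2 kcal/mol; the 0.4 kcal/mol comes from the spread of the gaps' moves and holds nothing of the error of the harmonic treatment.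

Worked on this pair: a move of 0.2 kcal/mol, within the 0.4 kcal/mol that eight of ten keep; and the order stands: the lower barrier is the 4-methoxyphenyl member's in electronic energy and in the zero-point-corrected energy.

How often such an estimate holds was counted on some computed cases of the class; for further cases it may hold less often.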